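`C=[N+:7]1[C@@H:6](O)[C@:3]2(N)[CH-:9][C@H:4]12`

Two bonds have to break in this rearrangement, C3-C4 and C6-N7, and no new bond is made between atoms that were apart. The labelled reaction is `C=[N+:7]1[C@@H:6](O)[C@:3]2(N)[CH-:9][C@H:4]12>>C=[N:7]/[CH:4]=[CH:9]/[C:3](N)=[CH:6]/O`. The reactant `C=[N+:7]1[C@@H:6](O)[C@:3]2(N)[CH-:9][C@H:4]12` is drawn as a fused bicycle: a four-membered ring holds N7, C6, C3 and C4, and a three-membered ring holds C3, C9 and C4. C3-C4 is the bond that the two rings share. N7 carries an exocyclic methylene group and a formal positive charge, and C9 carries the formal negative charge. C6 bears the hydroxyl group and C3 the amino group.

The product `C=[N:7]/[CH:4]=[CH:9]/[C:3](N)=[CH:6]/O` is an open chain. With C6-N7 and C3-C4 gone, neither ring is left, and the atoms run from N7 through C4, C9 and C3 to C6. In the drawn structures C4-C9 rises to a double bond, and C3-C6 rises to a double bond as well. Both formal charges have disappeared in the product as drawn.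

The drawings show the two ends and leave the course between them open. Do the two ring bonds give way in one event or one after the other? Where on the path does the transition state lie? How high is the climb?

Conventions have to be fixed for what comes next. For the bonding analysis, charges are IAO charges and bond orders are Wiberg bond orders in the IAO basis. For the energies, the level is B3LYP-D3(BJ)/def2-SVP in the gas phase and the energies are given in electronic energy, unless something else is named; a barrier is counted from the minimum at the reactant end of the path.

The place to look at in the molecule is the four-membered ring, at its carbon-nitrogen edge and at the edge it shares with the small ring. The top of the computed profile is reached here: at 22% of the stretch of the path in which the bonds change the electronic energy at B3LYP-D3(BJ)/def2-SVP in the gas phase is 16.6 kcal/mol above the minimum at the reactant end of the path, with C3-C4 at 1.56 Å (bond order 0.76), C6-N7 at 1.99 Å (0.41). For the climb the calculation gives a barrier of 16.6 kcal/mol in electronic energy above the minimum at the reactant end of the path at B3LYP-D3(BJ)/def2-SVP in the gas phase. A single-point energy on the same geometries yields a barrier of 16.8 kcal/mol in electronic energy above the minimum at the reactant end of the path at ωB97M-V/def2-TZVP//B3LYP-D3(BJ)/def2-SVP in the gas phase.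

Beyond the summit the attention moves to the shared bond between C3 and C4, which is what still holds the three-membered ring closed, and to the distance between C6 and N7. Further toward the product end, at 51% of the stretch of the path in which the bonds change the electronic energy at B3LYP-D3(BJ)/def2-SVP in the gas phase is 0.5 kcal/mol below the minimum at the reactant end of the path, with C3-C4 at 1.71 Å (bond order 0.50), C6-N7 at 2.44 Å (0.04).

What remains is the question of sequence for the two breaking bonds, and the analysis of the bond orders settles it: along the path C3-C4 lags behind C6-N7.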